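Notes on this step, drawing before anything else: `C(Cl)[C@@H]1CN(C(OC(C)(C)C)=O)c2c1c1c(n[nH]c1c(OC[CH:8]=[CH2:6])[c:9]2)C>>ClC[C@H]1c2c(N(C1)C(OC(C)(C)C)=O)[c:9]1[C@@H:8](COc1c1[nH]nc(c12)C)[CH2:6]`. C9 is the aryl carbon with the unpaired electron, and it bears no hydrogen. One ring neighbour of C9 carries the allyloxy oxygen. The other ring neighbour is bonded to the nitrogen of the tert-butyl carbamate. From that oxygen the chain runs through a methylene group to C8, and C8 is doubly bonded to C6, a terminal methylene. The chloromethyl group and the methyl group are bonded to neither C8 nor C9. In the product, C8 is bonded to C9, and the oxygen, its methylene group, C8 and C9 all belong to the new ring. C6 is now a methylene carbon with the unpaired electron. The change drawn is an attack of an aryl radical on an allyl group that makes a five-membered ring. So C8-C9 forms, and C6-C8 drops to a single bond.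

What do I want to know? How close are C8 and C9 at the saddle, and how much has C6-C8 stretched there? The transition state has C8-C9 measuring 2.32 Å in the transition state and C6-C8 at 1.34 Å at the saddle. On either side of it, the calculation puts C6-C8 at 1.32 Å at the path's reactant end and C6-C8 at 1.49 Å in the path's last minimum, with C8-C9 of length 1.53 Å at the end of the path.

Next, how high is the climb, and where does the step finish? Here gas-phase free energy (low modes after Grimme, 1 atm and 298 K) is meant, counted from the starting minimum. The source of coordinates and energies is OrbMol v2, a neural network potential. The step has a barrier of 3.7 kcal/mol. Its balance is a reaction energy of -29.8 kcal/mol, between the path's two minima. The path was traced from one initial conformer. The potential approximates ωB97M-V in def2-TZVPD.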